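`N#CC[C:5]1=[CH:8][C@@H:2](c2ccccc2)[N:4]=[N:7][CH2:6]1>>N#CC[C:5](/[CH:8]=[CH:2]/c1ccccc1)=[CH2:6].[N:4]#[N:7]`

`CO[C:5]1=[CH:8][C@H:2](c2ccccc2)[N:4]=[N:7][CH2:6]1>>CO[C:5](/[CH:8]=[CH:2]/c1ccccc1)=[CH2:6].[N:4]#[N:7]`

The two reactions drawn here belong to one class: read from left to right, each is a retro-Diels-Alder loss of dinitrogen from a 3,6-dihydropyridazine to a diene.

What stays the same in the cyanomethyl member and the methoxy member: the six-membered ring, read round as C2, N4, N7, C6, C5, C8. N4 and N7 are joined by a double bond, and C5 and C8 by a second one. C2 is a ring carbon with one hydrogen and a phenyl group, bonded to N4. C6 is a ring methylene, bonded to N7. C8 carries one hydrogen.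

Two bonds break, the same two in both: C2-N4 and C6-N7. The two ring nitrogens leave as one molecule, so the ring opens. N4-N7 goes from a double bond to the triple bond of dinitrogen. C2-C8 rises to a double bond, C5-C6 rises to a double bond, and C8-C5 drops to a single bond. No bond forms between atoms that were apart in the reactant.

The one group that changes sits on C5: a cyanomethyl group in the cyanomethyl member, attached through its methylene carbon, and a methoxy group in the methoxy member, attached through oxygen. C5 keeps all three of its neighbours, and neither breaking bond touches it. It stands next to C6, which loses its bond to N7, and both of its ring bonds change order. The phenyl group on C2 is the same in both.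

Each reaction gives dinitrogen and an open-chain diene: C6 as a methylene end, double-bonded to C5, which still bears the varied group, then C8 double-bonded to C2, which still bears the phenyl group.

The energies at both levels rest on the geometries optimised at B3LYP-D3(BJ)/def2-SVP; either member's barrier starts from the reactant at its lowest located minimum; which barrier is the lower is said only for gaps over 1.0 kcal/mol; the numbers compared are electronic energies in the gas phase. At M06-2X/def2-TZVP the calculation gives 9.8 kcal/mol for the cyanomethyl member and 11.6 kcal/mol for the methoxy member; the gap is 1.8 kcal/mol, and the lower barrier is the cyanomethyl member's. The cyanomethyl member's barrier stands at 10.9 kcal/mol and the methoxy member's at 12.9 kcal/mol at ωB97M-V/def2-TZVP; the cyanomethyl member's is the lower by 2.0 kcal/mol. With the change of level the cyanomethyl member's barrier moves by +1.1 kcal/mol and the methoxy member's by +1.3 kcal/mol; the gap, the methoxy member's barrier less the cyanomethyl member's, goes from +1.8 kcal/mol to +2.0 kcal/mol: a move of 0.2 kcal/mol. Among 315 counted pairs that 253 reactions of the class form, by size, the median move is 1.1 kcal/mol for a barrier and 0.2 kcal/mol for a gap, and eight gaps of ten move by 0.3 kcal/mol or less; among the 146 pairs with a called gap at M06-2X/def2-TZVP the order is the same at ωB97M-V/def2-TZVP for 133, the other way round for none and too close to call for 13; this pair is among those counted. Where a further pair of the class comes in, the gap at ωB97M-V/def2-TZVP is usually found within 0.3 kcal/mol of the gap at M06-2X/def2-TZVP; a barrier by itself moves by 1.1 kcal/mol in the median, at least twice as far as a gap (0.2 kcal/mol); these numbers are on the change of level alone, not on how true either level is. Worked on this pair: a move of 0.2 kcal/mol, within the allowance of 0.3 kcal/mol; the order of the two holds, with the cyanomethyl member the lower at M06-2X/def2-TZVP as at ωB97M-V/def2-TZVP.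

How often such an estimate holds was counted on some computed cases of the class; for further cases it may hold less often.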